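`[N-:2]=[N+:7]=[O:9].Cc1ccc([C:6]#[C:1]C)cc1`

The ring of atoms in which the bonds change has five members, O9, N7 and N2 from one molecule and C6 and C1 from the other, in the reaction `[N-:2]=[N+:7]=[O:9].Cc1ccc([C:6]#[C:1]C)cc1>>Cc1ccc(-[c:6]2[o:9][n:7][n:2][c:1]2C)cc1`. One partner is nitrous oxide, a chain of three atoms with N7 in the centre, drawn with a positive formal charge. N2 stands at one end of this chain, drawn with a negative formal charge, and O9 stands at the other. The other partner is an internal alkyne with its triple bond between C6 and C1. C6 bears a phenyl ring that carries a methyl group para to the alkyne, and C1 bears a methyl group; neither alkyne carbon bears a hydrogen. Two bonds form: in O9-C6 the oxygen end of the chain joins the aryl-bearing carbon, and in N2-C1 the nitrogen end joins the methyl-bearing carbon. No bond breaks as drawn. What is new in the product is a five-membered ring of one oxygen, two nitrogens and two carbons, in which each former alkyne carbon now bears a ring heteroatom.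

39 reactions that we have computed ourselves make up a card (the numbers of one class's reactions, counted together) of this reaction's class: each is, as drawn, a 1,3-dipolar cycloaddition of nitrous oxide to an alkyne; without exception they pair nitrous oxide with a disubstituted alkyne. Electronic energies throughout, at ωB97M-V/def2-TZVP//B3LYP-D3(BJ)/def2-SVP in the gas phase; barriers are measured from the separated molecules. The card's barriers: median 29.0 kcal/mol; eight in ten from 27.3 kcal/mol to 30.2 kcal/mol. As an estimate for a member left out, the median of the others has a mean absolute error of 1.0 kcal/mol; for 95% of the members it lies within two kcal/mol. The estimate for this reaction is 28.9 kcal/mol: the median of the members beside it. This reaction's barrier from the calculation itself is 29.9 kcal/mol. Against the card's middle eight tenths this barrier lies inside the span. By 1.0 kcal/mol the estimate is too low: a miss about as large as the card's mean error, 1.0 kcal/mol. At the saddle point, in eight of ten of the card's reactions O9-C6 measures between 2.12 Å and 2.22 Å; the card's estimate is 2.18 Å, the calculated length 2.22 Å; in eight of ten of the card's reactions N2-C1 measures between 1.98 Å and 2.07 Å; the card's estimate is 2.04 Å, the calculated length 2.01 Å.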